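A: The step as drawn is `N1(CCCNCCC1)c1cc(OCCCC)c[n:1]c1.[CH3:7][Br:8]>>N1(CCCNCCC1)c1c[n+:1]([CH3:7])cc(c1)OCCCC.[Br-:8]`. In the substrate, N1 is a ring nitrogen with a bare ring carbon on each side, each bearing only hydrogen. The butoxy group and the saturated diamine ring stand one atom further out on those two flanks. In the bromomethane, C7 carries three hydrogens and Br8.

B: The saturated ring has nitrogens of its own. Which nitrogen reacts?

A: The labels say N1. What happens here is an SN2 attack on an alkyl halide by the ring nitrogen of a pyridine-type heteroarene.

B: Then which bonds change?

A: N1-C7 forms and C7-Br8 breaks. In the product N1 bears a formal positive charge and a methyl group, and bromide stands alone as an anion.

B: How high does the barrier lie, and which number do we mean by that? One saddle point can carry several.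

A: For the numbers, the zero is the separate molecules, in gas-phase electronic energy, where nothing else is named. OrbMol v2 (a neural network potential) gave both energies and geometries. On that footing this step has a barrier of 23.1 kcal/mol in electronic energy above the separated molecules. The path began from a single initial conformer.

B: That is the bare electronic energy. What happens in free energy, and how are the soft vibrations handled?

A: In the treatment after Grimme, the entropy of each vibration lies between that of a harmonic oscillator and that of a free rotor, the softer the vibration the closer to the rotor, while zero-point energy and enthalpy stay harmonic. With that treatment the step has a barrier of 35.1 kcal/mol in free energy (1 atm, 298 K, Grimme's treatment of low modes) above the separate molecules. On the scale of free energy, the barrier from the separate molecules stands 12.0 kcal/mol higher than in electronic energy.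

B: And the zero of the count? Is there a second one?

A: There is, and the step then has a barrier of 26.2 kcal/mol in electronic energy above the two partners' complex. Counting from the complex of the two partners instead of the separated molecules adds 3.1 kcal/mol to the electronic barrier.

B: What does that second zero give in free energy?

A: The same saddle point carries a barrier of 28.6 kcal/mol in free energy above the complex of both partners. The potential was trained to match ωB97M-V with def2-TZVPD.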